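`CC[C:2]1=[CH:1][CH2:8][S:4](=O)(=O)[C@@H:5]1C`

Let me read the drawing. I see a ring of five atoms. It holds four carbons and one sulfur. Going round, the atoms are C2, C1, C8, S4 and C5, and C5 closes back onto C2. S4 carries two oxygens, each doubly bonded to it. C5 and C8 are the two carbons bound to S4. C5 carries a methyl group and one hydrogen, and it is a stereocentre. C8 is a plain methylene. C1 carries one hydrogen and is joined to C8. C2 carries the ethyl group and has no hydrogen. C2 also holds the ring double bond to C1. So the two alkyl groups stand on neighbouring ring atoms, C2 and C5.

I write the step out: `CC[C:2]1=[CH:1][CH2:8][S:4](=O)(=O)[C@@H:5]1C>>CC/[C:2]([CH:1]=[CH2:8])=[CH:5]\C.O=[S:4]=O`.

As drawn, from left to right, this step is a cheletropic loss of sulfur dioxide from a 3-sulfolene to a diene.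

I list what must happen. C8-S4 breaks. C5-S4 breaks. That makes two bonds broken, both at S4. C8-C1 rises to a double bond. C2-C5 rises to a double bond. C1-C2 drops to a single bond. S4 leaves with both its oxygens as sulfur dioxide. Every carbon keeps its carbon neighbours. The four ring carbons remain as an open chain, with the ethyl group on C2 and the methyl group on C5.

I set down what a forecaster expected from these structures alone. It expected one transition state with no intermediate. The ring would open in one stage. The forecaster reasoned that a strong pair of carbon-sulfur bonds must give way before the diene and free sulfur dioxide are realised. It reasoned that the methyl group on C5 and the ethyl group on C2 would help. The forecaster guessed a figure for that barrier.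

My next question is the pair of bonds to S4. The forecaster judged the bond to the methyl-bearing C5 to be the weaker one. It argued that the substituted end would tolerate the loosening better. It expected C5-S4 to lengthen ahead of C8-S4. The forecaster pictured the methylene bond following as the sulfur dioxide rotates away.

Where on the path would the saddle point lie? The forecaster reasoned that bond breaking must come a good way before the diene conjugation is felt. It reasoned that the release of a small stable molecule would stabilise the product side. It concluded that the transition state should lie near the middle of the path.

I write those down and turn to the calculation. What follows is electronic energy at B3LYP-D3(BJ)/def2-SVP in the gas phase wherever nothing else is named, with each barrier counted from the minimum at the reactant end of the path. The bond orders are of Wiberg's kind, in the IAO basis.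

I follow the two bonds to S4, the ones that must go. At 24% of the stretch of the path in which the bonds change the electronic energy at B3LYP-D3(BJ)/def2-SVP in the gas phase is 12.4 kcal/mol above the minimum at the reactant end of the path, with C8-S4 at 2.09 Å (bond order 0.57), C5-S4 at 1.98 Å (0.62).

I move on to the top of the climb. Where does the transition state lie? The transition state lies at 48% of the stretch of the path in which the bonds change. On placement: the blind forecast that the transition state would be central holds: judged by how far the bond changes have come, the transition state is central.

How high is that point? The climb comes out as an 18.5 kcal/mol barrier in electronic energy above the minimum at the reactant end of the path at B3LYP-D3(BJ)/def2-SVP in the gas phase. Beside it stands a 32.5 kcal/mol barrier in electronic energy above the minimum at the reactant end of the path at ωB97M-V/def2-TZVP//B3LYP-D3(BJ)/def2-SVP in the gas phase. For the height, the blind forecast of 30.0 kcal/mol for the barrier in electronic energy above the minimum at the reactant end of the path at B3LYP-D3(BJ)/def2-SVP in the gas phase came out 11.5 kcal/mol too high.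

How many stages does the path have? The blind forecast that the path would run in one stage holds: the path has a single stage.

Do the two bonds to sulfur go one after the other? C8-S4 is half changed at 41% of the stretch of the path in which the bonds change. C5-S4 is half changed at 50% of that stretch. Now the sequence itself: the blind forecast that C5-S4 would change before C8-S4 along the path has the numbers leaning against it: they put C8-S4 ahead, though not by enough on every measure for a firm call.

One more look at the same two bonds, at the far edge of the stretch. At 99% of the stretch of the path in which the bonds change the electronic energy at B3LYP-D3(BJ)/def2-SVP in the gas phase is 7.0 kcal/mol above the minimum at the reactant end of the path, with C8-S4 at 3.01 Å (bond order 0.03), C5-S4 at 2.67 Å (0.10). At 99% of that stretch the path is not yet at its end: the energy there lies 6.1 kcal/mol above the minimum at the product end of the path. The calculation gives a reaction energy of 0.9 kcal/mol in electronic energy between the minima at the two ends of the path at B3LYP-D3(BJ)/def2-SVP in the gas phase. B3LYP-D3(BJ)/def2-SVP puts this step's reaction energy too low: on the same geometries ωB97M-V/def2-TZVP gives +14.4 kcal/mol.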